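A: Take `CN(Cc1ccc(Cl)cc1)C(=O)[C@]1(N(C(=O)C[c:9]2[cH:7]n(C)c3c2cccc3)CC1)C.[CH3:5]>>N1([C@@](C)(CC1)C(=O)N(Cc1ccc(Cl)cc1)C)C(=O)C[C:9]1[C@@H:7](N(C)c2ccccc12)[CH3:5]`. C7 carries one hydrogen and is bonded to the ring nitrogen, which bears a methyl group. C9 carries a methylene group, then a carbonyl, and is also bonded to a carbon of the fused benzene ring.

B: And the other reactant?

A: The methyl radical, with C5 as its carbon. C7-C5 forms, C9-C7 turns into a single bond, and nothing breaks. In the product the unpaired electron is drawn on C9.

In kind, the step is an addition of a small carbon radical to a carbon of a five-membered aromatic ring.

B: What would one expect from these structures?

A: The forecaster reasoned that this ring bond should react like a reactive alkene. It expected a small electronic barrier. It also expected that bringing two species together would cost translational and rotational entropy. The forecaster concluded that the free energy barrier should be almost entirely entropic. The forecaster judged that the addition should be clearly exothermic. It expected an early transition state with a long forming bond.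

B: Then the saddle point. What separates the two carbons there?

A: The saddle point shows C7-C5 measuring 2.24 Å in the transition state. The guess of 2.29 Å for C7-C5 lay 0.05 Å too long.

B: And the ring bond C9-C7?

A: For that bond, the optimised structures give C9-C7 measuring 1.36 Å at the path's reactant end, a C9-C7 distance of 1.39 Å in the transition structure and a C9-C7 distance of 1.50 Å at the product end of the path.

B: What about the new bond in the product?

A: There we have a C7-C5 separation of 1.53 Å in the path's last minimum.

B: How high is the barrier?

A: For the energies, the scale is gas-phase free energy (Grimme's treatment of low modes, 1 atm and 298 K), from the separated molecules. Behind energies and structures stands a neural network potential named OrbMol v2. The computation finds a barrier of 17.2 kcal/mol. The blind guess of 15.0 kcal/mol for the barrier lay 2.2 kcal/mol too low. One initial conformer stands behind the barrier.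

B: Where does the step finish?

A: The step has a reaction energy of -13.2 kcal/mol between the isolated, relaxed molecules of both sides. The potential approximates ωB97M-V with def2-TZVPD. The energy of the separated reactants was raised by four tenths of a kcal/mol, a shift fitted to DFT on steps of this kind.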